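`CC(C)(C)[C:5]1=[CH:4][CH:2]=[CH:1][C:9](C)(C)[S:7]1`

The bonds to be made and broken, S7-C9 among them, are read from the reaction as drawn: `CC(C)(C)[C:5]1=[CH:4][CH:2]=[CH:1][C:9](C)(C)[S:7]1>>CC(C)(C)[C:5](/[CH:4]=[CH:2]\[CH:1]=[C:9](C)C)=[S:7]`. The step drawn here, read from left to right, is a six-electron ring opening of a 2H-thiopyran, in which the bond from sulfur to the saturated ring carbon breaks, to an open-chain thiocarbonyl compound with a cis middle double bond. S7-C9 is the connection that is lost, and the product side holds no connection between atoms that are apart on the reactant side. The reactant is a six-membered ring of S7, C5, C4, C2, C1 and C9, in which sulfur is joined by single bonds to two carbons, C5 and C9, and the double bonds lie at C4-C5 and C1-C2. C9 carries two methyl groups besides its bonds to S7 and C1, and it bears no hydrogen. C5 carries a tert-butyl group. C4, C2 and C1 carry one hydrogen each. The product is an open chain running S7, C5, C4, C2, C1, C9, with sulfur at one end, bonded to C5 alone, and C9 at the other. S7-C5 rises to a double bond, the thiocarbonyl group of the product. C9-C1 rises to a double bond at the far end of the chain. C2-C4 rises to a double bond in the middle of the chain. C1-C2 drops to a single bond, and C4-C5 drops to a single bond. The energies are electronic, in the gas phase; the geometries come from B3LYP-D3(BJ)/def2-SVP and stay the same at both levels; by reaction energy is meant the difference between the reactant and the product, each at its lowest located minimum. The reaction energy of this step is 14.1 kcal/mol at B3LYP-D3(BJ)/def2-SVP, 20.8 kcal/mol at ωB97M-V/def2-TZVP, a shift of +6.7 kcal/mol. In this class, with 290 steps counted, the shift has its median at +5.6 kcal/mol; +3.8 kcal/mol to +7.0 kcal/mol holds eight of ten; this step, one of those counted, lies inside that span. For a further step in this class, the reaction energy at ωB97M-V/def2-TZVP is estimated as the one at B3LYP-D3(BJ)/def2-SVP plus 5.6 kcal/mol, with a margin of 1.8 kcal/mol, that span's farthest reach from its median; the margin tells how well the one level can stand in for the other in this class, not how accurate either is. On this step: 14.1 kcal/mol plus 5.6 kcal/mol gives 19.7 kcal/mol; the value computed at ωB97M-V/def2-TZVP is 20.8 kcal/mol; the difference, 1.1 kcal/mol, is inside the margin.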